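Before any energy, what do the drawings themselves settle? Take the chloro member, `Cl[C:5]1=[CH:4][CH:3]=[CH:8]C1.CCC[CH:9]=[O:6]>>CCC[C@H:9]1[C@:5]2(Cl)C[C@@H:8]([CH:3]=[CH:4]2)[O:6]1`. The aldehyde `CCC[CH:9]=[O:6]` has a carbonyl carbon, C9, that bears a propyl chain and a hydrogen, and a carbonyl oxygen, O6, that bears nothing further. The other partner, `Cl[C:5]1=[CH:4][CH:3]=[CH:8]C1`, is a five-membered ring with two carbon-carbon double bonds and one methylene group. C5 carries the chlorine and C8 carries a hydrogen. Both of these carbons are joined to the ring methylene, and C4 and C3 lie between them on the other side.

What differs between the members? The group on C5 and nothing else: chloro here, methoxy in `CO[C:5]1=[CH:4][CH:3]=[CH:8]C1`, methyl in `C[C:5]1=[CH:4][CH:3]=[CH:8]C1` and ethyl in `CC[C:5]1=[CH:4][CH:3]=[CH:8]C1`. The methoxy group is attached to C5 through oxygen, the chloro member through chlorine itself, and the methyl and ethyl groups through carbon. Methyl and ethyl thus form a pair as drawn, while the other two stand apart from that pair and from each other. In every member the varied group sits directly on a reacting atom, the one that must bond to C9.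

Which bonds must change? In all four members C5-C9 forms and C8-O6 forms, and the reacting atoms make a ring of six atoms at the transition state. C4-C3 gains double-bond character, C5-C4 drops to a single bond, C3-C8 drops to a single bond and C9-O6 drops to a single bond. In the product `CCC[C@@H:9]1[O:6][C@@H:8]2[CH:3]=[CH:4][C@@:5]1(Cl)C2`, C5 is bonded to the chlorine, to C9, to C4 and to the ring methylene.

What would one expect from the structures alone? The forecaster reasoned that the barrier would depend on how well the diene could donate electron density into the carbonyl group. It judged that methoxy would be the strongest donor and should give the lowest barrier of the four. The forecaster thought that methyl and ethyl would be weak donors of like kind, and it reasoned that the extra carbon of ethyl would place that member slightly above methyl. The forecaster expected that chloro would draw electron density away from C5, and it expected the highest barrier for that member.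

That ranking can only be tested against the height of each barrier, so those heights are what must be known next. The level is ωB97M-V/def2-TZVP//B3LYP-D3(BJ)/def2-SVP in the gas phase, the energies are given in electronic energy and a barrier is counted from the separated molecules, unless something else is named. The blind forecast that the barriers would rise in the order the methoxy member, the methyl member, the ethyl member and the chloro member does not hold: in rising order of the barrier in electronic energy above the separated molecules at ωB97M-V/def2-TZVP//B3LYP-D3(BJ)/def2-SVP in the gas phase: the chloro member, 20.8 kcal/mol, and the ethyl member, 21.2 kcal/mol, and the methyl member, 21.2 kcal/mol, about the same; the methoxy member, 24.7 kcal/mol. How wide is the whole spread? It comes to a range of 3.9 kcal/mol between the lowest and the highest value of the barrier in electronic energy above the separated molecules at ωB97M-V/def2-TZVP//B3LYP-D3(BJ)/def2-SVP in the gas phase in the series.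

A barrier alone tells a sceptic little, so what else changes from member to member? Take one quantity at a time, beginning with the energy of the whole reaction. In rising order of the reaction energy in electronic energy between the separate, relaxed molecules of the two sides at ωB97M-V/def2-TZVP//B3LYP-D3(BJ)/def2-SVP in the gas phase: the chloro member, -12.3 kcal/mol; the ethyl member, -10.9 kcal/mol, and the methyl member, -10.8 kcal/mol, about the same; the methoxy member, -7.8 kcal/mol.

Now the atom that carries the varied group: what does C5 look like at the saddle point? Bond orders are Wiberg bond orders in the IAO basis and charges are IAO charges, at B3LYP-D3(BJ)/def2-SVP. In rising order of the charge on C5 at the transition state: the chloro member, -0.02 e; the ethyl member, 0.01 e, and the methyl member, 0.01 e, about the same; the methoxy member, 0.19 e.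

Does the effect reach the atoms of the aldehyde? For the carbonyl carbon the calculation has 0.16 e on C9 at the transition state of the chloro member and 0.14 e on C9 at the transition state of the methoxy member. The two alkyl members carry 0.15 e on C9 at the transition state of the methyl member and 0.15 e on C9 at the transition state of the ethyl member. And the oxygen? O6 bears -0.46 e on O6 at the transition state of the chloro member and -0.47 e on O6 at the transition state of the methoxy member. The alkyl pair shows -0.47 e on O6 at the transition state of the methyl member and -0.47 e on O6 at the transition state of the ethyl member.

What remains to be asked is the geometry, starting with where each saddle point stands on its path. The transition state is central in all four members. Which distances lie behind that? The optimised structure of the chloro member has 1.99 Å for C5-C9 and 2.04 Å for C8-O6 at the transition state of the chloro member. The methoxy member comes with 1.98 Å for C5-C9 and 2.04 Å for C8-O6 at the transition state of the methoxy member. For the alkyl pair, the structures give 1.99 Å for C5-C9 and 2.03 Å for C8-O6 at the transition state of the methyl member and 1.99 Å for C5-C9 and 2.03 Å for C8-O6 at the transition state of the ethyl member.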